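Across `C/[N:8]=[C:2](\c1cccc(Cl)c1)[O:9][C:4](C)=O>>C[N:8]([C:2](c1cccc(Cl)c1)=[O:9])[C:4](C)=O`, the bond to be made is N8-C4 and the bond to be broken is O9-C4. The step drawn here, read from left to right, is a Mumm rearrangement. The reactant `C/[N:8]=[C:2](/[O:9][C:4](C)=O)c1cccc(Cl)c1` is a neutral open-chain molecule built around C2. This carbon has three partners: a meta-chlorophenyl ring, N8 through a double bond and O9 through a single bond. N8 carries one methyl group, and as drawn this methyl group stands across the C2-N8 double bond from O9, on the same side as the aryl ring. O9 is a bridging oxygen that links C2 to C4, the carbonyl carbon of an acetyl group. C4 bears a methyl group and a doubly bonded oxygen without a label, and both stay on C4 through the step. The unit that changes its place is therefore the whole acetyl group, attached through C4. It leaves O9 and binds N8, and these two atoms are both attached to C2. The aryl ring, its chlorine and the methyl group on N8 keep their places, and C2 keeps all three of its partners. Two further bonds change their order in the same step: C2-O9 rises to a double bond, and C2-N8 drops to a single bond. The product `C[C:4](=O)[N:8](C)[C:2](=[O:9])c1cccc(Cl)c1` is an imide and an isomer of the reactant, in which N8 now bears the methyl group, C2 and C4 through three single bonds, and O9 is the carbonyl oxygen of C2. The geometries come from B3LYP-D3(BJ)/def2-SVP; the barriers, electronic energies in the gas phase, count from the reactant at its lowest located minimum. This step's barrier reads 17.4 kcal/mol at B3LYP-D3(BJ)/def2-SVP and 17.9 kcal/mol at B3LYP-D3(BJ)/def2-TZVP, a move by +0.5 kcal/mol. In its class, 110 steps computed alike, the same change comes to -0.1 kcal/mol in the median and to between -0.6 kcal/mol and +0.5 kcal/mol in eight of ten: this step lies at the upper edge of that span. A small median move, -0.1 kcal/mol: what counts on a next step of this class computed alike is the allowance, 0.6 kcal/mol around the barrier at B3LYP-D3(BJ)/def2-SVP with the median added: it held in eight of ten or more of these steps. For this step too the sum came within the allowance: 17.3 kcal/mol, 0.6 kcal/mol from its barrier at B3LYP-D3(BJ)/def2-TZVP; taken as it is, the barrier at B3LYP-D3(BJ)/def2-SVP misses that at B3LYP-D3(BJ)/def2-TZVP by 0.5 kcal/mol; this step is itself among the 110 steps counted.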